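The chloro member: `CC(=O)[N-:6]/[N+:8](C)=[N:9]/C(F)(F)F.Cl[C:2]#[CH:5]>>CC(=O)[N:6]1[N:8](C)[N:9](C(F)(F)F)[CH:5]=[C:2]1Cl`. The cyanomethyl member: `CC(=O)[N-:6]/[N+:8](C)=[N:9]/C(F)(F)F.N#CC[C:2]#[CH:5]>>CC(=O)[N:6]1[N:8](C)[N:9](C(F)(F)F)[CH:5]=[C:2]1CC#N`.

Each of the two reactions drawn here, read from left to right, is a 1,3-dipolar cycloaddition of an azimine to an alkyne.

Both the chloro member and the cyanomethyl member start from the same azimine, a chain of three nitrogen atoms, N6, N8 and N9. N6 carries the formal negative charge and an acetyl group. N8 carries the formal positive charge and a methyl group. N9 is joined to N8 by a double bond and carries a trifluoromethyl group. The partner in each member is a terminal alkyne, with a hydrogen atom on C5 and a substituent on C2.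

Two bonds form in both members, N9-C5 and N6-C2, and they join the two ends of the azimine chain to the two alkyne carbons. N9-N8 drops to a single bond, and C5-C2, a triple bond in the alkyne, is a double bond in the product.

The one group that differs stands on C2, an atom of a forming bond. The chloro member has a chlorine atom there; the cyanomethyl member has a methylene carbon there, with a cyano group attached to that carbon.

Each product is a neutral ring of five atoms, N6, N8, N9, C5 and C2, with the formal charges gone. In it, N6 keeps the acetyl group, N8 the methyl group, N9 the trifluoromethyl group and C5 its hydrogen atom, and C2 keeps the chlorine atom in the chloro member and the cyanomethyl group in the cyanomethyl member.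

The geometries come from B3LYP-D3(BJ)/def2-SVP for both kinds of energy, the harmonic frequencies from the same level; either member's barrier starts from the separated molecules; the level B3LYP-D3(BJ)/def2-SVP and the gas phase apply to every barrier here; at 1.0 kcal/mol or less a gap counts as too close to call; a free energy here means 298.15 K and an ideal gas at 1 atm for every molecule; from two separated molecules a barrier in free energy also counts the free motion that is lost when the two move as one at the saddle point, which the electronic energy leaves out.

In electronic energy the calculation gives 9.9 kcal/mol for the chloro member and 3.5 kcal/mol for the cyanomethyl member: the two lie 6.4 kcal/mol apart, and the cyanomethyl member has the lower barrier.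

The chloro member comes to a barrier of 22.8 kcal/mol in free energy, the cyanomethyl member to one of 17.4 kcal/mol: the two lie 5.4 kcal/mol apart, and the cyanomethyl member has the lower barrier.

Going from electronic energy to free energy, the barrier of the chloro member moves by +12.9 kcal/mol, that of the cyanomethyl member by +13.9 kcal/mol; the gap, the cyanomethyl member's barrier less the chloro member's, goes from -6.4 kcal/mol to -5.4 kcal/mol: a move of 1.0 kcal/mol.

Across 532 counted pairs of 359 reactions in this class, barriers move by 13.1 kcal/mol in the median, gaps by 0.5 kcal/mol, each taken without its sign; in eight of ten pairs the gap moves by 1.0 kcal/mol at most; where the gap is called in electronic energy, in 355 pairs, the order holds in free energy in 315, turns in 1 and is too close to call in 39; this pair is one of those counted.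

When a further pair of the class is taken up, take the gap in electronic energy as the estimate of the gap in free energy, usually to within 1.0 kcal/mol; a barrier by itself moves by 13.1 kcal/mol in the median, at least twice as far as a gap (0.5 kcal/mol); these numbers are on the change of the kind of energy alone, not on how true the harmonic treatment is.

Worked on this pair: a move of 1.0 kcal/mol, within the allowance of 1.0 kcal/mol; the pair's order holds: the cyanomethyl member has the lower barrier in electronic energy and in free energy.

How often such an estimate holds was counted on some computed cases of the class; for further cases it may hold less often.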